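Which bonds change between which atoms in the step `C1CC1[N+:6](=[CH2:3])[O-:7].C/[CH:4]=[N:8]/C>>C[C@@H:4]1[O:7][N:6](C2CC2)[CH2:3][N:8]1C`, and what barrier does the calculation give for it?

The step drawn here, read from left to right, is a 1,3-dipolar cycloaddition of a nitrone to an imine.

Two bonds have to be made, C3-N8 and O7-C4, and no bond is broken outright. C3-N8 forms between the methylene carbon of the nitrone and the nitrogen of the imine. O7-C4 forms between the nitrone oxygen and the imine carbon. Two drawn double bonds give way: C3-N6 drops to a single bond, and N8-C4 drops to a single bond.

The nitrone, `[CH2:3]=[N+:6]([O-:7])C1CC1`, has three substituents on N6, which carries the formal positive charge: the doubly bonded methylene carbon C3, the oxygen O7, which carries the formal negative charge, and a cyclopropyl group. C3 bears two hydrogens. None of the bonds of the cyclopropyl group changes in this step.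

The imine, `C/[CH:4]=[N:8]/C`, has a methyl group and one hydrogen on C4 and a methyl group on N8. The two methyl groups stand trans across N8-C4 as drawn.

The transition state is exo, and at it the reacting atoms form a ring of five atoms.

The product is a saturated ring of five atoms, closed by the two new bonds: the formal charges on N6 and O7 are gone, and C4 is now a stereocentre bearing methyl, hydrogen, O7 and N8.

The geometries come from B3LYP-D3(BJ)/def2-SVP; the barriers, electronic energies in the gas phase, count from the separated molecules. This step's barrier is 7.1 kcal/mol at B3LYP-D3(BJ)/def2-SVP and 11.1 kcal/mol at ωB97M-V/def2-TZVP: it moves by +4.0 kcal/mol. The 56 steps of its class computed alike show +3.3 kcal/mol in the median for that change, eight of ten between +2.1 kcal/mol and +4.5 kcal/mol: this step lies inside that span. What to allow for on a next step of this class computed alike: 1.2 kcal/mol around the barrier at B3LYP-D3(BJ)/def2-SVP with the class's median added, as in eight of ten or more of these steps. This step's own sum, 10.4 kcal/mol, misses its barrier at ωB97M-V/def2-TZVP by 0.7 kcal/mol: within the allowance; taken as it is, the barrier at B3LYP-D3(BJ)/def2-SVP misses that at ωB97M-V/def2-TZVP by 4.0 kcal/mol; this step is itself among the 56 steps counted.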